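The forecaster could see the two drawn molecules, the ring they make and the list of bonds that change. It could see no energy, no distance and no bond order from any calculation. The reaction as drawn is `C[CH:1]=[CH2:2].O[N:5]=[N+:7]=[N-:3]>>C[CH:1]1[N:3]=[N:7][N:5](O)[CH2:2]1`. To fix the names, partner A is `[N-:3]=[N+:7]=[N:5]O`, which bears N3, N5 and N7, and partner B is `[CH2:2]=[CH:1]C`, which bears C1 and C2. In partner A the three nitrogen atoms stand in a row, with the hydroxyl group on N5 and nothing on N3. In partner B the methyl group stands on C1, and C2 is the methylene end. Two new bonds close the ring: C1-N3 forms and C2-N5 forms. The ring has five atoms, namely C1, C2, N5, N7 and N3.

From these drawings the forecaster reasoned toward a barrier. It reasoned that a plain alkene with only a methyl group would give the nitrogen chain no special help from the frontier orbitals. The forecaster thought that the straight nitrogen chain would have to bend on the way to the ring, and it expected this bending to make up a large part of the climb. On the distances, the forecaster argued that the methylene end and the hydroxyl-bearing nitrogen should come together more readily than the other pair. It therefore expected the bond at C2 to be the shorter of the two at the saddle point, and it expected the bond at C1 to be the longer. On the look of the transition state, the forecaster reasoned that a reaction releasing energy over a real barrier should have a central transition state.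

Now the geometry from the calculation. At the methyl-bearing carbon the saddle point shows C1-N3 measuring 2.21 Å at the transition state. On this distance, the forecast of 2.30 Å for C1-N3 is 0.09 Å longer than the calculated value and counts as a hit. At the methylene end the same structure has C2-N5 measuring 2.21 Å. On this second distance, the forecast of 2.15 Å for C2-N5 is 0.06 Å shorter than the calculated value and counts as a hit. For scale, the finished ring has C1-N3 measuring 1.49 Å at the product end of the path and C2-N5 measuring 1.47 Å.

The next question is how much bonding these distances carry. A word on terms: by bond order is meant the Wiberg bond order in the IAO basis, by charge the IAO charge, at B3LYP-D3(BJ)/def2-SVP. The calculation gives C1-N3 with a bond order of 0.31 at the transition state and C2-N5 with a bond order of 0.28. Within partner B it gives C1-C2 with a bond order of 1.60. The course of the path is simple to state: along the path the bonds change in one stage. Counted as progress, on average the two forming bonds stand at 30% of their change in bond order at the transition state. On where the saddle point lies, the blind forecast that the transition state would be central does not hold: this is an early transition state.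

Then the energies, and their convention comes with them: what follows is electronic energy at ωB97M-V/def2-TZVP on geometries from B3LYP-D3(BJ)/def2-SVP in the gas phase wherever nothing else is named, with each barrier counted from the complex of the two partners. The bending question can be put as what each partner pays to take up its shape at the saddle point. According to the calculation, the electronic distortion energy of partner B at B3LYP-D3(BJ)/def2-SVP in the gas phase, 4.7 kcal/mol, is smaller than that of partner A, 17.4 kcal/mol. Against these costs the calculation sets an electronic interaction energy of -12.4 kcal/mol between the two distorted partners at the transition state at B3LYP-D3(BJ)/def2-SVP in the gas phase. On the orbitals, the calculation finds that the gap from the HOMO of partner B to the LUMO of partner A at B3LYP-D3(BJ)/def2-SVP, 5.0 eV, is smaller than the gap from the HOMO of partner A to the LUMO of partner B at B3LYP-D3(BJ)/def2-SVP, 7.1 eV. Across the whole step the calculation gives a reaction energy in electronic energy between the minima at the two ends of the path at ωB97M-V/def2-TZVP//B3LYP-D3(BJ)/def2-SVP in the gas phase that comes to -35.5 kcal/mol. What remains is the height of the climb itself, for which the calculation gives an 18.0 kcal/mol barrier in electronic energy above the complex of the two partners at ωB97M-V/def2-TZVP//B3LYP-D3(BJ)/def2-SVP in the gas phase. On the barrier, the blind forecast of 19.0 kcal/mol for the barrier in electronic energy above the complex of the two partners at ωB97M-V/def2-TZVP//B3LYP-D3(BJ)/def2-SVP in the gas phase lies 1.0 kcal/mol over the calculated value and counts as a hit.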